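The five-membered ring of `CCOC(=O)[C:3]1=[C:4](Cl)[C:6](=O)[C:9](=[O:5])[N:2]1C` contains N2, C3, C4, C6 and C9. N2 carries a methyl group and is bonded to the carbonyl carbon C9, whose oxygen is O5. C3, the other neighbour of N2, carries the ethyl ester group, and C4 carries the chlorine. C6 is a second carbonyl carbon of the ring and stands between C4 and C9. C3 and C4 share the ring's carbon-carbon double bond. The step is drawn as `CCOC(=O)[C:3]1=[C:4](Cl)[C:6](=O)[C:9](=[O:5])[N:2]1C>>CCOC(=O)/[C:3]([C:4](Cl)=[C:6]=O)=[N:2]\C.[C-:9]#[O+:5]`. The step drawn here, read from left to right, is a loss of carbon monoxide from a pyrrole-2,3-dione to an imidoylketene. From the drawing, N2-C9 breaks and C9-C6 breaks, and C9 leaves with O5 as carbon monoxide. The ring is open in the product. N2-C3 rises to a double bond, C6-C4 rises to a double bond, C9-O5 rises to a triple bond, and C4-C3 drops to a single bond. The chlorine stays on C4, the ester group on C3 and the methyl group on N2.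

The saddle point and the minima on both sides were optimised at B3LYP-D3(BJ)/def2-SVP, and every other level here is a single point on those geometries. What energy does the saddle point cost, what energy separates the two sides of the step, and how far do these numbers differ from level to level? Unless the sentence names something else, read every energy as electronic energy at B3LYP-D3(BJ)/def2-SVP in the gas phase and every barrier as measured from the reactant at its lowest located minimum. The optimisation level places the saddle point at a barrier that comes to 49.5 kcal/mol above the reactant at its lowest located minimum, in electronic energy at B3LYP-D3(BJ)/def2-SVP in the gas phase. For the two sides of the step, the calculation arrives at a 43.1 kcal/mol reaction energy between the separate, relaxed molecules of the two sides, in electronic energy at B3LYP-D3(BJ)/def2-SVP in the gas phase.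

The next level to take is B3LYP/6-31G(d). Its single point yields a barrier that comes to 48.1 kcal/mol above the reactant at its lowest located minimum, in electronic energy at B3LYP/6-31G(d)//B3LYP-D3(BJ)/def2-SVP in the gas phase. The two sides of the step come out with a 37.1 kcal/mol reaction energy between the separate, relaxed molecules of the two sides, in electronic energy at B3LYP/6-31G(d)//B3LYP-D3(BJ)/def2-SVP in the gas phase. Set against B3LYP-D3(BJ)/def2-SVP, B3LYP/6-31G(d)//B3LYP-D3(BJ)/def2-SVP lowers the barrier, counted from the reactant at its lowest located minimum, by 1.4 kcal/mol; both barriers are in electronic energy in the gas phase.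

Another functional and another basis set come in with ωB97M-V/def2-TZVP. The saddle point now stands at a barrier that comes to 45.8 kcal/mol above the reactant at its lowest located minimum, in electronic energy at ωB97M-V/def2-TZVP//B3LYP-D3(BJ)/def2-SVP in the gas phase. For the two sides, the single points return a 33.4 kcal/mol reaction energy between the separate, relaxed molecules of the two sides, in electronic energy at ωB97M-V/def2-TZVP//B3LYP-D3(BJ)/def2-SVP in the gas phase. Set against B3LYP-D3(BJ)/def2-SVP, ωB97M-V/def2-TZVP//B3LYP-D3(BJ)/def2-SVP lowers the barrier, counted from the reactant at its lowest located minimum, by 3.7 kcal/mol; both barriers are in electronic energy in the gas phase.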